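The bonds to be made and broken carry their atom labels in this reaction: `C[O:6][C:2][CH2:1]c1ccco1>>C[O:6]/[CH:2]=[CH:1]/c1ccco1`.

As drawn, from left to right, this step is a 1,2-shift of hydrogen in a singlet carbene.

Which bonds change? H1-C2 forms and H1-C1 breaks, so the same hydrogen, H1, is bonded to C1 on the left of the arrow and to C2 on the right. C1-C2 rises to a double bond.

What is the molecule on the left? It is `C[O:6][C:2][CH2:1]c1ccco1`, a carbene whose divalent centre is C2. C2 carries no hydrogen in this molecule, and C1 is a methylene carbon with H1 as one of its two hydrogens.

What is the molecule on the right? It is `C[O:6]/[CH:2]=[CH:1]/c1ccco1`, an alkene with C1 and C2 as the two carbons of its double bond. Each of these carbons carries one hydrogen, and the one on C2 is H1.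

What sits at the reacting atoms? C2 bears a methoxy group, attached through O6. C1 bears a furan ring, attached through the ring carbon next to the ring oxygen. The drawing of the alkene places the methoxy group and the furan ring trans across C1-C2.

Energies, geometries and harmonic frequencies alike come from B3LYP-D3(BJ)/def2-SVP, gas phase; the class is one in which one molecule becomes another; a reaction energy here is the product side's energy less the reactant side's, taken between the reactant and the product, each at its lowest located minimum.

This step's reaction energy is -56.8 kcal/mol in electronic energy and -54.8 kcal/mol with zero-point energy: a correction of +2.0 kcal/mol.

The correction is a change in zero-point energy, the energy that every vibration keeps even at absolute zero: no molecule is gained or lost here, so the correction reflects stiffer or softer vibrations, not more or fewer of them.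

Whatever the class, over 14,077 computed steps in which one molecule becomes another, the largest with 26 non-hydrogen atoms, the median correction is 0.0 kcal/mol, four in five from -0.9 kcal/mol to +1.8 kcal/mol; without a class to go by, the estimate is the electronic reaction energy itself, give or take 1.8 kcal/mol.

Among 117 counted steps of this class the median correction is +1.6 kcal/mol; +0.8 kcal/mol to +2.0 kcal/mol holds four in five; this step's own correction lies at the upper end of that range.

The reaction energy with zero-point energy of a further step of this class is estimated by its electronic reaction energy plus 1.6 kcal/mol, the margin being 0.8 kcal/mol (how far that range reaches from its median); the two margins come from how far the corrections scatter; the error of the level itself is in neither.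

On this step the coarser rule adds nothing: -56.8 kcal/mol against -54.8 kcal/mol computed, 2.0 kcal/mol apart, outside the coarser rule's margin of 1.8 kcal/mol.

By the class's median, -56.8 kcal/mol plus 1.6 kcal/mol, the estimate for this step is -55.2 kcal/mol: a gap of 0.4 kcal/mol to the computed -54.8 kcal/mol, inside the class's margin of 0.8 kcal/mol; here the class's rule comes nearer.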